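`CCC[C:6](=[C:1]=[O:4])[C:3](C)=[O:10].C[C:2](C(F)(F)F)=[O:7]>>CCC[C:6]1=[C:3](C)[O:10][C@:2](C)(C(F)(F)F)[O:7][C:1]1=[O:4]`

`C[C:3](=[O:10])[C:6](CC#N)=[C:1]=[O:4].C[C:2](C(F)(F)F)=[O:7]>>C[C:3]1=[C:6](CC#N)[C:1](=[O:4])[O:7][C@@:2](C)(C(F)(F)F)[O:10]1`

Taken from left to right as drawn, the one reaction is a [4+2] cycloaddition of an alpha-oxoketene with a carbonyl compound to a 1,3-dioxin-4-one and so is the other.

The single change between the two reactions is the group on C6: a propyl group in the propyl member, a cyanomethyl group in the cyanomethyl member. On the left-hand side of each reaction stand two molecules. One is the ketene, in which C6 is doubly bonded to C1, C1 is doubly bonded to O4, and C6 also carries the acetyl group made up of C3, its methyl group and O10. The other is the ketone whose carbonyl carbon C2 bears a methyl group and a trifluoromethyl group and is doubly bonded to O7. On the right-hand side of each reaction stands a single molecule with a six-membered ring. The ring runs C1, O7, C2, O10, C3, C6 and closes back on C1. Two bonds form, O10-C2 and C1-O7, and no pair of atoms bonded on the left-hand side comes apart. C3-C6 rises to a double bond, while each of O10-C3, C6-C1 and C2-O7 drops to a single bond. The changed group stands on C6 on each side, an atom whose bonds change; that atom is next to C1, one end of the new C1-O7 bond. In the cyanomethyl member a methylene carbon joins C6 to the cyano group, which lies further off from the atoms whose bonds change.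

Either member's reaction energy is a difference between the separate, relaxed molecules of the two sides: right-hand side less left-hand side; the structures of reactants and products were optimised once, at B3LYP-D3(BJ)/def2-SVP, and both levels use them; neither the kind of energy nor the medium changes: each number is an electronic reaction energy in the gas phase; reaction energies are ranked with their signs, the more negative being the lower, and not ranked at 1.0 kcal/mol or less apart. At B3LYP-D3(BJ)/def2-SVP the propyl member shows a reaction energy of -34.2 kcal/mol, the cyanomethyl member one of -34.9 kcal/mol: a difference of 0.7 kcal/mol, too close to call. The reaction energies at B3LYP-D3(BJ)/def2-TZVP are -23.8 kcal/mol (the propyl member) and -25.3 kcal/mol (the cyanomethyl member); the difference comes to 1.5 kcal/mol, and the lower value belongs to the cyanomethyl member. On paper, the cyanomethyl member's reaction forwards and the propyl member's backwards add up to an exchange, whose energy is the cyanomethyl member's reaction energy less the propyl member's. From B3LYP-D3(BJ)/def2-SVP to B3LYP-D3(BJ)/def2-TZVP, +10.4 kcal/mol is the shift of the propyl member's reaction energy and +9.6 kcal/mol that of the cyanomethyl member's; the difference between the two changes by 0.8 kcal/mol, from -0.7 kcal/mol to -1.5 kcal/mol. In this class, where 824 pairs of 468 reactions are counted, the median shift of a reaction energy is 7.5 kcal/mol in size, the median change of a difference 0.5 kcal/mol; eight in ten differences change by 1.0 kcal/mol or less; ranking is possible at B3LYP-D3(BJ)/def2-SVP for 551 pairs: at B3LYP-D3(BJ)/def2-TZVP the ranking comes out the same in 502, opposite in none, too close to call in 49; this pair was itself counted. Looking ahead to the next pair of this class, carry the difference at B3LYP-D3(BJ)/def2-SVP over unchanged; eight times out of ten the difference at B3LYP-D3(BJ)/def2-TZVP lies within 1.0 kcal/mol of that; the ranking is kept in 502 of 551 ranked pairs; one reaction energy alone shifts by 7.5 kcal/mol in the median, at least double the 0.5 kcal/mol of a difference; whether either level is right in itself, these counts do not say. The rule, applied to this pair, misses by 0.8 kcal/mol, within the 1.0 kcal/mol allowed; at B3LYP-D3(BJ)/def2-SVP no lower member can be named, while at B3LYP-D3(BJ)/def2-TZVP the cyanomethyl member lies lower.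

How often such an estimate holds was counted on some computed cases of the class; for further cases it may hold less often.

With the geometries unchanged, a better level, ωB97M-V/def2-TZVP, gives reaction energies of -32.1 kcal/mol for the propyl member and -33.3 kcal/mol for the cyanomethyl member.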